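Start from the groups as drawn: `C[C:3](/[CH:7]=[C:6](/c1c(F)c(F)c(F)c(F)c1F)[CH:8]=[CH2:4])=[C:2]=O>>C[C:3]1=[CH:7][C:6](c2c(F)c(F)c(F)c(F)c2F)=[CH:8][CH2:4][C:2]1=O`. The step drawn here, read from left to right, is a six-electron ring closure of a dienylketene to a cyclohexa-2,4-dienone.

Note to self on the reactant: everything that changes lies along one open chain of six carbons, and the order along it is C2, C3, C7, C6, C8, C4. At one end stands the ketene carbon C2, which carries its doubly bonded oxygen and no hydrogen. Its neighbour C3 carries a methyl group, so the methyl sits right next to one of the two chain ends. C7 and C8 each carry one hydrogen. C6, between them, carries the pentafluorophenyl group, attached through one ring carbon, with fluorine on each of the other five ring carbons. C6 lies two bonds from C4 and three bonds from C2. At the other end stands C4, a plain methylene end with two hydrogens and no substituent.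

The drawn double bonds in the chain are C2-C3, C7-C6 and C8-C4. The drawn single bonds between them are C3-C7 and C6-C8.

Now the changes. C2-C4 forms and joins the two chain ends; this is the one new bond between atoms that were unconnected, and no bond breaks. C2-C3 drops to a single bond, and so do C7-C6 and C8-C4. C3-C7 rises to a double bond, and C6-C8 rises to a double bond. The carbon-oxygen bond on C2 is drawn double on both sides of the arrow.

New in the product is a six-membered all-carbon ring, closed by C2-C4, in which C2 is now a ring ketone carbon bonded to C3 and C4, and C4 is a ring methylene.

Counted from the minimum at the reactant end of the path; in this class one molecule passes through the saddle point; all at B3LYP-D3(BJ)/def2-SVP, geometries and harmonic frequencies too, as an ideal gas at 298.15 K and 1 atm. A Gibbs free energy of activation adds to the electronic barrier the changes in zero-point energy, thermal enthalpy and, times minus the temperature, entropy. In electronic energy 5.4 kcal/mol, in free energy 6.0 kcal/mol: this reaction's correction comes to +0.6 kcal/mol. One molecule keeps its translation and nearly all its rotation: the entropy term alone comes to +1.6 kcal/mol. In the 53 reactions counted for this class the median correction is +1.0 kcal/mol, four in five from +0.6 kcal/mol to +1.2 kcal/mol; here it lies at the lower end of that range. What to try on a further reaction of the class: add 1.0 kcal/mol, allow a margin of 0.4 kcal/mol; at least four cases in five stayed inside that. For this reaction the sum is 6.4 kcal/mol, the computed barrier 6.0 kcal/mol: a gap of 0.4 kcal/mol, inside the margin.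

How often such an estimate holds was counted on some computed cases of the class; for further cases it may hold less often.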